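In `CC(C)[C:6]#[N+:5][O-:4]` the carbon C6 carries an isopropyl group and is joined through N5 to the oxygen O4, which bears the formal negative charge. In `[CH2:1]=[C:9](C)SC` the carbon C9 carries a methylthio group and a methyl group, while C1 is an unsubstituted methylene end. The product `CS[C@:9]1(C)[CH2:1][C:6](C(C)C)=[N:5][O:4]1` holds a ring of five atoms. To reach it, C6-C1 forms and O4-C9 forms, so the quaternary carbon comes to stand next to the ring oxygen.

How high should the saddle point lie? The forecaster reasoned that the methylthio group on C9 would push electron density toward C1 and should bring the barrier down against a plain alkene. It thought that the two substituents on C9 would add some cost again. For the reaction energy, the forecaster argued that trading a pi bond and a dipole for two sigma bonds should release much energy, and it expected the quaternary carbon to take some of that back.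

An energy needs its convention: what follows is electronic energy at ωB97M-V/def2-TZVP on geometries from B3LYP-D3(BJ)/def2-SVP in the gas phase wherever nothing else is named, with each barrier counted from the separated molecules. For this cycloaddition the calculation finds an 11.4 kcal/mol barrier in electronic energy above the separated molecules at ωB97M-V/def2-TZVP//B3LYP-D3(BJ)/def2-SVP in the gas phase. On that height, the blind forecast of 11.0 kcal/mol for the barrier in electronic energy above the separated molecules at ωB97M-V/def2-TZVP//B3LYP-D3(BJ)/def2-SVP in the gas phase was 0.4 kcal/mol too low, which counts as a hit. The two sides of the equation are linked by a reaction energy in electronic energy between the separate, relaxed molecules of the two sides at ωB97M-V/def2-TZVP//B3LYP-D3(BJ)/def2-SVP in the gas phase that comes to -51.7 kcal/mol. The blind forecast of -44.0 kcal/mol for the reaction energy in electronic energy between the separate, relaxed molecules of the two sides at ωB97M-V/def2-TZVP//B3LYP-D3(BJ)/def2-SVP in the gas phase was 7.7 kcal/mol too high.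

What happens to the same saddle point when the kind of energy is changed? With the vibrational ground level included, going from electronic energy to electronic energy with zero-point energy at B3LYP-D3(BJ)/def2-SVP in the gas phase moves the barrier, counted from the separated molecules, by 0.7 kcal/mol, which counts as about the same. One kind further, going from electronic energy to enthalpy at B3LYP-D3(BJ)/def2-SVP in the gas phase moves the barrier, counted from the separated molecules, by 0.3 kcal/mol, which counts as about the same.

The free energy of activation is the difference in free energy between the transition state and the chosen starting point, with thermal and entropic terms included at a stated temperature and standard state. Here the cycloaddition has a 24.8 kcal/mol barrier in free energy (harmonic, 1 atm) above the separated molecules at ωB97M-V/def2-TZVP//B3LYP-D3(BJ)/def2-SVP in the gas phase. With the low modes treated differently it has a 25.4 kcal/mol barrier in free energy (low modes after Grimme, 1 atm) above the separated molecules at ωB97M-V/def2-TZVP//B3LYP-D3(BJ)/def2-SVP in the gas phase. At the other standard state the harmonic value is a 22.9 kcal/mol barrier in free energy (harmonic, 1 M) above the separated molecules at ωB97M-V/def2-TZVP//B3LYP-D3(BJ)/def2-SVP in the gas phase.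

From where else can the count begin? The two partners form a complex ahead of the saddle point, and from it the climb is an 18.7 kcal/mol barrier in electronic energy above the complex of the two partners at ωB97M-V/def2-TZVP//B3LYP-D3(BJ)/def2-SVP in the gas phase. From that same zero the step shows a 19.9 kcal/mol barrier in free energy (harmonic, 1 atm) above the complex of the two partners at ωB97M-V/def2-TZVP//B3LYP-D3(BJ)/def2-SVP in the gas phase.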